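The ring of `Cc1cc[c:7](=[O:9])[nH:6]n1` has six atoms, two of them adjacent nitrogens. A methyl group sits on the ring carbon bonded to the unlabelled nitrogen. At the other end of the nitrogen pair, N6 carries the hydrogen H6, and its neighbour C7 carries the carbonyl oxygen O9. N6 and O9 are thus both attached to C7. The partner is a water molecule, `[OH2:5]`, whose oxygen O5 bears H5 and one further hydrogen.

As drawn, the reaction is `Cc1cc[c:7](=[O:9])[nH:6]n1.[OH2:5]>>Cc1cc[c:7]([OH:9])[n:6]n1.[OH2:5]`.

As drawn, from left to right, this step is a tautomerisation by a 1,3-proton shift over one relay molecule.

Reading the two sides against each other, H6-N6 and O5-H5 break, while H6-O5 and O9-H5 form. C7-O9 drops to a single bond. O5 keeps its other hydrogen on both sides of the drawing and leaves with the former H6 in its place of H5. N6 ends up bearing no hydrogen in `Cc1cc[c:7]([OH:9])[n:6]n1`, and O9 bears the former H5. What the drawing leaves open is where the transition state lies on the path, how high it stands, and how the four bonds are timed against one another.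

Unless something else is named, an energy here is an electronic energy at B3LYP-D3(BJ)/ma-def2-SVP (with p functions on hydrogen) in a conductor-like polarizable continuum model of water, and a barrier is counted from the complex of the two partners; the geometries were optimised in that medium too. The bond orders are of Wiberg's kind, in the IAO basis and the charges are IAO charges.

The atoms to look at along the path are H6, bonded to N6, and H5, bonded to O5. 4% of the way along the stretch of the path in which the bonds change the electronic energy at B3LYP-D3(BJ)/ma-def2-SVP (with p functions on hydrogen) in a conductor-like polarizable continuum model of water lies 1.8 kcal/mol above the complex of the two partners; H6-O5 measures 1.75 Å (bond order 0.10), O9-H5 measures 1.69 Å (0.13), H6-N6 measures 1.03 Å (0.78), O5-H5 measures 0.99 Å (0.74).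

Where does the transition state lie? The transition state lies at 55% of the stretch of the path in which the bonds change.

How high does it stand? The calculation gives an 18.3 kcal/mol barrier in electronic energy above the complex of the two partners at B3LYP-D3(BJ)/ma-def2-SVP (with p functions on hydrogen) in a conductor-like polarizable continuum model of water. Beside it stands a 19.3 kcal/mol barrier in electronic energy above the complex of the two partners at ωB97M-V/def2-TZVP//B3LYP-D3(BJ)/ma-def2-SVP (with p functions on hydrogen) in a conductor-like polarizable continuum model of water.

How far have the four bonds come at that saddle point? The four forming and breaking bonds have made 56% of their change in bond order at the transition state, on average: by that measure (under 40% early, over 60% late) it is central; where it lies on the way, in per cent of the stretch, is another measure.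

Of the two bonds at O5, which has come further there? O5-H5 is further along than H6-O5 at the transition state.

And of the two bonds that break? At the transition state, H6-N6 is less advanced than O5-H5.

And of the two bonds that form? At the transition state, O9-H5 is further along than H6-O5.

The path has a single stage.

Do the two bonds at H5 change together or one after the other? Along the path O9-H5 and O5-H5 change together. For these two bonds, O9-H5 reaches half of its change at 48% of the stretch of the path in which the bonds change, and O5-H5 reaches half of its change at 49% of that stretch. For the two bonds at H6, H6-O5 reaches half of its change at 56% of that stretch, and H6-N6 reaches half of its change at 57% of that stretch.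

Now the bonds to look at are H6-O5 and O9-H5, the two that form. 94% of the way along the stretch of the path in which the bonds change the electronic energy at B3LYP-D3(BJ)/ma-def2-SVP (with p functions on hydrogen) in a conductor-like polarizable continuum model of water lies 9.8 kcal/mol above the complex of the two partners; H6-O5 measures 1.00 Å (bond order 0.70), O9-H5 measures 1.00 Å (0.70), H6-N6 measures 1.67 Å (0.18), O5-H5 measures 1.64 Å (0.16). For the step as a whole the calculation finds an 8.7 kcal/mol reaction energy in electronic energy between the minima at the two ends of the path at B3LYP-D3(BJ)/ma-def2-SVP (with p functions on hydrogen) in a conductor-like polarizable continuum model of water.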